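`C=CC[N:9]=[N+:2]=[N-:5].C[C:4](C=O)=[CH2:7]`

The azide carries an allyl group on N9, and its other end, N5, bears no substituent. In the alkene, C4 holds a methyl group and an aldehyde group, and C7 is the bare methylene end of the double bond C4-C7. The reaction as drawn is `C=CC[N:9]=[N+:2]=[N-:5].C[C:4](C=O)=[CH2:7]>>C=CC[N:9]1[N:2]=[N:5][CH2:7][C@:4]1(C)C=O`. The step drawn here, read from left to right, is a 1,3-dipolar cycloaddition of an azide to an alkene. Two bonds form, N9-C4 and N5-C7, and a five-membered ring closes through N9, N2, N5, C7 and C4. C4-C7 drops to a single bond, and N9-N2 drops to a single bond.

The forecaster reasoned that azide additions to mildly activated alkenes should be slow. It reasoned that the aldehyde group on C4 would lower the barrier somewhat from that of a plain alkene. The forecaster expected the methyl group on C4 to add cost and to reduce the electron deficiency a little. The forecaster judged that trading two pi bonds for two sigma bonds should make the step solidly exothermic. It expected the new quaternary carbon to reduce that gain slightly.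

The first question is the height of the barrier. The level is ωB97M-V/def2-TZVP//B3LYP-D3(BJ)/def2-SVP in the gas phase, the energies are given in electronic energy and a barrier is counted from the separated molecules, unless something else is named. The saddle point gives a barrier that comes to 18.5 kcal/mol above the separated molecules, in electronic energy at ωB97M-V/def2-TZVP//B3LYP-D3(BJ)/def2-SVP in the gas phase. The blind forecast of 24.0 kcal/mol for the barrier in electronic energy above the separated molecules at ωB97M-V/def2-TZVP//B3LYP-D3(BJ)/def2-SVP in the gas phase lies 5.5 kcal/mol over the calculated value.

One saddle point has several barriers, and the series of kinds of energy starts from this bare electronic value. Zero-point energy is the vibrational energy that a molecule retains even in its lowest vibrational state. Including that term gives a barrier that comes to 19.6 kcal/mol above the separated molecules, in electronic energy with zero-point energy at ωB97M-V/def2-TZVP//B3LYP-D3(BJ)/def2-SVP in the gas phase. The barrier, counted from the separated molecules, moves by 0.4 kcal/mol when enthalpy takes the place of electronic energy at B3LYP-D3(BJ)/def2-SVP in the gas phase: the two values count as about the same. Free energy comes next, with a barrier that comes to 33.0 kcal/mol above the separated molecules, in free energy (harmonic, 1 atm) at ωB97M-V/def2-TZVP//B3LYP-D3(BJ)/def2-SVP in the gas phase. The low modes and the standard state both enter in a barrier that comes to 31.4 kcal/mol above the separated molecules, in free energy (low modes after Grimme, 1 M) at ωB97M-V/def2-TZVP//B3LYP-D3(BJ)/def2-SVP in the gas phase.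

Now the level of theory. Keeping the structures of the saddle point and of the minima on both sides as B3LYP-D3(BJ)/def2-SVP gave them, the barrier in electronic energy above the separated molecules in the gas phase is 11.3 kcal/mol at B3LYP-D3(BJ)/def2-SVP, 17.1 kcal/mol at M06-2X/6-311+G(d,p), 14.9 kcal/mol at M06-2X/6-31G(d), 15.1 kcal/mol at PBE0-D3(BJ)/def2-TZVP and 18.5 kcal/mol at ωB97M-V/def2-TZVP.

Solvent comes last. At B3LYP-D3(BJ)/def2-SVP, in electronic energy, a conductor-like polarizable continuum model of acetonitrile in place of the gas phase raises the barrier, counted from the separated molecules, by 1.3 kcal/mol.

What remains is where the step leads, the ring. The step has a reaction energy that comes to -22.0 kcal/mol between the minima at the two ends of the path, in electronic energy at ωB97M-V/def2-TZVP//B3LYP-D3(BJ)/def2-SVP in the gas phase. The two sides have a reaction energy that comes to -28.3 kcal/mol between the separate, relaxed molecules of the two sides, in electronic energy at ωB97M-V/def2-TZVP//B3LYP-D3(BJ)/def2-SVP in the gas phase. The blind forecast of -26.0 kcal/mol for the reaction energy in electronic energy between the separate, relaxed molecules of the two sides at ωB97M-V/def2-TZVP//B3LYP-D3(BJ)/def2-SVP in the gas phase lies 2.3 kcal/mol over the calculated value.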